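Student: Which bonds have to be made and broken in this reaction, and between which labelled atoms: `FC(F)(F)[C:9]#[N+:1][O-:5].CC(=O)O[CH:8]=[C:3](C)C>>CC(=O)O[C@@H:8]1[O:5][N:1]=[C:9](C(F)(F)F)[C:3]1(C)C`?

Tutor: The bonds to make are C9-C3 and O5-C8, and the drawing shows no pair of atoms coming apart. As drawn, from left to right, this step is a 1,3-dipolar cycloaddition of a nitrile oxide to an alkene. Let us go through the left-hand molecule, `[O-:5][N+:1]#[C:9]C(F)(F)F`, atom by atom. C9 carries a trifluoromethyl group and is joined to N1 by a triple bond. N1 bears a formal positive charge, and O5, bonded to N1 alone, bears a formal negative charge. The other molecule, `CC(=O)O[CH:8]=[C:3](C)C`, is the alkene, with its double bond between C8 and C3. C8 carries one hydrogen and the oxygen of an acetate ester, and C3 carries two methyl groups. Now read across to the product, `CC(=O)O[C@@H:8]1[O:5][N:1]=[C:9](C(F)(F)F)[C:3]1(C)C`. There, C9-N1 is drawn as a double bond, C3-C8 drops to a single bond, and the formal charges are gone. The atoms C8, O5, N1, C9 and C3 make up a five-membered ring. C8 now holds two oxygens, O5 and the ester oxygen, beside its hydrogen and C3, and the product is drawn with one configuration at that carbon. C3 now joins C9 and C8 to its two methyl groups.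

A barrier is counted from the separated molecules; nothing was optimised in a solvent model: the gas-phase geometries are kept, and the energy in such a model is computed on them as they are; barriers are told in electronic energy, at B3LYP-D3(BJ)/def2-SVP. For this step a barrier of 7.6 kcal/mol in the gas phase stands beside one of 8.1 kcal/mol in a conductor-like polarizable continuum model of toluene; the shift with the change of medium is +0.5 kcal/mol. Across the 1,540 steps counted in this class, the shift of the barrier has +0.9 kcal/mol as its median and +0.5 kcal/mol to +1.5 kcal/mol as the span of eight in ten; this step is one of the counted; it lies at the lower edge of that span. Where a further step of this class comes in, add 0.9 kcal/mol to the value in the gas phase, and the result estimates that step's barrier in the conductor-like model of toluene; that estimate has a margin of 0.6 kcal/mol, the farthest that the span runs from its median; the margin is on the shift alone, not on how true the continuum model is; more than half of the median shift is margin here (0.6 kcal/mol of 0.9 kcal/mol): the direction carries to a further step, the size much less so. Carried out on this step, the rule gives 7.6 kcal/mol plus 0.9 kcal/mol, that is 8.5 kcal/mol; the barrier computed in the conductor-like model of toluene is 8.1 kcal/mol; the gap, 0.4 kcal/mol, lies inside the margin; had nothing been added, 0.5 kcal/mol would lie between the two.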